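I start with the drawing, atom by atom. The first member is `CC[C:1]#[N+:3][CH2-:8].C[C:9]#[C:7]C(F)(F)F>>CC[C:1]1=[N:3][CH2:8][C:7](C(F)(F)F)=[C:9]1C`. One partner is `CC[C:1]#[N+:3][CH2-:8]`, a chain of three atoms: C1, N3 and C8. C1 carries a two-carbon chain. N3 sits in the middle and carries a formal positive charge. C8 is a methylene end with a formal negative charge. The other partner is the alkyne `C[C:9]#[C:7]C(F)(F)F`. C9 holds a methyl group. C7 holds the trifluoromethyl group.

Now I commit to the bond changes. C1-C9 forms. C8-C7 forms. Two bonds form, and none breaks in the drawing. C1-N3 goes from a triple bond to a double bond, and C9-C7 is a triple bond in the alkyne and a double bond in the product, `CC[C:1]1=[N:3][CH2:8][C:7](C(F)(F)F)=[C:9]1C`. That product holds a five-membered ring. Going round it, I meet C1, N3, C8, C7 and C9.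

The same two bonds form in every member. The three-atom partner stays the same, and the methyl group stays on C9. One thing varies, and it sits on C7. The other alkynes are `CC#CCC` for the ethyl member, `CC#CCOC` for the methoxymethyl member and `CC#COC` for the methoxy member.

How do I group them? I go by the atom bonded to C7. In the trifluoromethyl, ethyl and methoxymethyl members, that atom is a carbon. In the methoxy member, it is an oxygen. The trifluoromethyl member has three fluorines on its carbon. The ethyl member has a methyl group on its carbon. The methoxymethyl member has an oxygen on its carbon, and that oxygen carries a methyl group. So two members carry oxygen. In one, the oxygen is bonded directly to C7. In the other, a methylene stands between the oxygen and C7. C7 is also the atom that meets C8, so the varied group sits right on a reacting carbon.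

Before any number, I set down what a blind forecaster expected from these structures. The forecaster reasoned that the three-atom partner would be an electron-rich dipole with C8 as its nucleophilic end, but it probably mistook that end, which in a simple nitrile ylide like this is usually the nitrile carbon, C1. From its own premise, the forecaster reasoned that the pace would depend on how well the alkyne would accept electron density, above all at C7. It thought that the trifluoromethyl group would lower the empty orbital of the alkyne and stabilise negative character next to it. The forecaster expected that the trifluoromethyl member would have the lowest barrier. The forecaster judged that the methoxymethyl group would be a weak inductive acceptor through its methylene, so that member should sit slightly below the ethyl member. The ethyl member would serve as the neutral reference. The forecaster argued that the oxygen on C7 would push density onto that very carbon and raise the orbitals of the alkyne, but it probably had the wrong carbon, since such an oxygen pushes π density onto the far one, C9. The forecaster expected that the methoxy member would have the highest barrier.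

Before any energy, I fix the terms: the setting, unless another is named: electronic energy, ωB97M-V/def2-TZVP//B3LYP-D3(BJ)/def2-SVP, the gas phase, with a barrier measured from the complex of the two partners.

Now the climb for each member. The blind forecast that the barriers would rise in the order the trifluoromethyl member, the methoxymethyl member, the ethyl member and the methoxy member does not hold: in rising order of the barrier in electronic energy above the complex of the two partners at ωB97M-V/def2-TZVP//B3LYP-D3(BJ)/def2-SVP in the gas phase: the trifluoromethyl member, 7.7 kcal/mol; the methoxy member, 13.5 kcal/mol, and the methoxymethyl member, 13.5 kcal/mol, about the same; the ethyl member, 16.0 kcal/mol. That gives a range of 8.3 kcal/mol between the lowest and the highest value of the barrier in electronic energy above the complex of the two partners at ωB97M-V/def2-TZVP//B3LYP-D3(BJ)/def2-SVP in the gas phase in the series.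

Which other quantity moves from member to member? I try the reaction energy. In rising order of the reaction energy in electronic energy between the minima at the two ends of the path at ωB97M-V/def2-TZVP//B3LYP-D3(BJ)/def2-SVP in the gas phase: the methoxy member, -100.2 kcal/mol; the trifluoromethyl member, -95.9 kcal/mol; the methoxymethyl member, -90.7 kcal/mol; the ethyl member, -87.6 kcal/mol. Does the reaction energy go along with the barrier here? Among the four members, in four of the five pairs that differ in both, the lower barrier in electronic energy above the complex of the two partners at ωB97M-V/def2-TZVP//B3LYP-D3(BJ)/def2-SVP in the gas phase goes with the lower reaction energy between the minima at the two ends of the path, in the other one with the higher.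

Now I turn to the transition state itself. I need one convention for that: the charges are IAO charges and the bond orders are of Wiberg's kind, in the IAO basis, at B3LYP-D3(BJ)/def2-SVP. Where does the saddle point stand on the path? The transition state is early in all four members.

I take the two new bonds member by member. C1-C9 stands at 17% of its change in bond order at the transition state of the trifluoromethyl member, and C8-C7 stands at 16% of its change in bond order. At the transition state of the trifluoromethyl member, C1-C9 and C8-C7 are about equally far along. I move to the ethyl member. C1-C9 stands at 19% of its change in bond order at the transition state of the ethyl member, and C8-C7 stands at 20% of its change in bond order. At the transition state of the ethyl member, C8-C7 and C1-C9 are about equally far along. The methoxymethyl member comes next. C1-C9 stands at 19% of its change in bond order at the transition state of the methoxymethyl member, and C8-C7 stands at 18% of its change in bond order. C1-C9 and C8-C7 are about equally far along at the transition state of the methoxymethyl member. The methoxy member has its own pair of values: C1-C9 stands at 15% of its change in bond order at the transition state of the methoxy member, and C8-C7 stands at 20% of its change in bond order.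

Last come the charges, read member against member. I begin at the carbon that holds the varied group. The optimised structures carry a charge of -0.18 e on C7 at the transition state of the trifluoromethyl member and a charge of -0.10 e on C7 at the transition state of the ethyl member. Beside them stand a charge of -0.12 e on C7 at the transition state of the methoxymethyl member and a charge of 0.08 e on C7 at the transition state of the methoxy member. I cross the triple bond to the carbon with the methyl group. In rising order of the charge on C9 at the transition state: the methoxy member, -0.15 e; the ethyl member, -0.07 e, and the methoxymethyl member, -0.06 e, about the same; the trifluoromethyl member, 0.01 e.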